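The reaction `C[C@@H:3]1[CH:4]=[C:9](c2ccccc2Cl)[CH2:6][C:1](=O)[O:7]1>>C/[CH:3]=[CH:4]\[C:9](c1ccccc1Cl)=[CH2:6].O=[C:1]=[O:7]` has a methyl group and a hydrogen on C3, an ortho-chlorophenyl group on C9, a carbonyl oxygen on C1 and two hydrogens on C6. The step drawn here, read from left to right, is a retro-hetero-Diels-Alder loss of carbon dioxide from a 3,6-dihydro-2-pyranone to a diene. The reactant `C[C@@H:3]1[CH:4]=[C:9](c2ccccc2Cl)[CH2:6][C:1](=O)[O:7]1` is a six-membered ring of five carbons and one oxygen, running C3, C4, C9, C6, C1, O7 and back to C3. C1 is the carbonyl carbon of a cyclic ester, bonded to O7 and C6. C3 is a stereocentre, with O7 and C4 as its ring neighbours. C4 and C9 share the one carbon-carbon double bond of the ring, and C6 is a methylene carbon between C9 and C1. Two bonds break, C6-C1 and C3-O7, and the ring opens into two molecules. C1 and O7 leave as carbon dioxide, `O=[C:1]=[O:7]`, where the O7-C1 bond rises to a double bond. C3, C4, C9 and C6 make up the diene `[CH2:6]=[C:9](/[CH:4]=[CH:3]\C)c1ccccc1Cl`. In this chain, the C3-C4 bond rises to a double bond, the C6-C9 bond rises to a double bond, and the C4-C9 bond drops to a single bond. The diene has its methylene end at C6 and its methyl-bearing end at C3, and the methyl group and C9 are drawn cis across the C3-C4 double bond. The stereocentre of the reactant is absent from the diene, where C3 is an alkene carbon. The level is B3LYP-D3(BJ)/def2-SVP throughout, and the kind of energy is electronic; nothing was optimised in a solvent model: the gas-phase geometries are kept, and the energy in such a model is computed on them as they are; every barrier is taken from the reactant at its lowest located minimum. From the gas phase to a conductor-like polarizable continuum model of acetonitrile this step's barrier goes from 40.3 kcal/mol to 37.7 kcal/mol; the shift with the change of medium is -2.6 kcal/mol. In the class as counted, 493 steps, this change of medium moves the barrier by -2.4 kcal/mol in the median; -4.2 kcal/mol to -0.8 kcal/mol covers eight of ten steps; this step is one of the counted; it lies within that span. With a further step of the class in view, to get the barrier in the conductor-like model of acetonitrile, take 2.4 kcal/mol off the one in the gas phase; the margin that goes with the estimate is 1.8 kcal/mol, the span's greatest distance from the median; what the margin covers is the shift's spread among the counted steps, not a model's error; at 1.8 kcal/mol the margin is over half of the median's 2.4 kcal/mol: the rule says which way the barrier shifts rather than how far. Worked through for this step, 40.3 kcal/mol less 2.4 kcal/mol equals 37.9 kcal/mol; the barrier computed in the conductor-like model of acetonitrile is 37.7 kcal/mol; the gap, 0.2 kcal/mol, lies inside the margin; without the 2.4 kcal/mol of the rule the gap is 2.6 kcal/mol. On the same geometries the more reliable ωB97M-V/def2-TZVP gives this step a gas-phase barrier of 47.4 kcal/mol.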